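`Cl[C:6]([CH:9]=[C:4]=[O:7])=[O:2].[CH:8]#[CH:1]>>Cl[c:6]1[cH:9][c:4](=[O:7])[cH:1][cH:8][o:2]1`

`CC(=O)OC[C:6](=[O:2])[CH:9]=[C:4]=[O:7].[CH:8]#[CH:1]>>CC(=O)OC[c:6]1[o:2][cH:8][cH:1][c:4](=[O:7])[cH:9]1`

The two reactions drawn here belong to one class: read from left to right, each is a [4+2] cycloaddition of an alpha-oxoketene with an alkyne to a 4H-pyran-4-one.

The single change between the two structures is the group on C6: the chloro member carries a chlorine atom there, and the acetoxymethyl member carries a methylene unit whose oxygen bears an acetyl group. In each member, one reactant is an open chain in which the carbonyl group of C6 and O2 is joined through C9 to a ketene unit, with O7 double-bonded to C4. The other reactant is acetylene, with C8 and C1 joined by a triple bond. In both reactions two bonds form, O2-C8 and C4-C1, and no bond breaks as drawn. O2-C6 drops to a single bond, as does C9-C4; C6-C9 rises to a double bond, and C8-C1 goes from a triple to a double bond. The changed group sits on C6, an atom that neither gains nor loses a bond in the drawing. C6 stands directly next to O2, one end of the new bond O2-C8. Each product is a six-membered ring holding one oxygen atom. In the ring, C4 carries O7 as a carbonyl group, and C6 bears the chlorine atom or the methylene unit of the acetoxymethyl group.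

Both levels are asked on one set of geometries, optimised at B3LYP-D3(BJ)/def2-SVP; for either member a barrier is the height above the separated molecules; electronic energy and the gas phase hold for every barrier here; at 1.0 kcal/mol or less a gap counts as too close to call. The chloro member comes to a barrier of 16.7 kcal/mol at B3LYP-D3(BJ)/def2-SVP, the acetoxymethyl member to one of 15.9 kcal/mol: 0.8 kcal/mol apart, and so too close to call. At ωB97M-V/def2-TZVP the calculation gives 24.2 kcal/mol for the chloro member and 22.5 kcal/mol for the acetoxymethyl member, a gap of 1.7 kcal/mol with the acetoxymethyl member as the lower. The chloro member's barrier moves by +7.5 kcal/mol from B3LYP-D3(BJ)/def2-SVP to ωB97M-V/def2-TZVP, the acetoxymethyl member's by +6.6 kcal/mol; the gap, the acetoxymethyl member's barrier less the chloro member's, goes from -0.8 kcal/mol to -1.7 kcal/mol: a move of 0.9 kcal/mol. Among 299 counted pairs that 216 reactions of the class form, by size, the median move is 7.6 kcal/mol for a barrier and 0.5 kcal/mol for a gap, and eight gaps of ten move by 0.9 kcal/mol or less; of the 196 pairs whose gap is called at B3LYP-D3(BJ)/def2-SVP, the order is kept at ωB97M-V/def2-TZVP by 168, turned round by none and too close to call for 28; this pair is one of those counted. As for a further pair of this class, the gap at B3LYP-D3(BJ)/def2-SVP carries over to ωB97M-V/def2-TZVP as it is, within 0.9 kcal/mol in eight cases of ten; against a gap's 0.5 kcal/mol, a barrier's own median move is 7.6 kcal/mol: twice as much or more; the 0.9 kcal/mol comes from the spread of the gaps' moves and holds nothing of the error of either level. This pair's own move of the gap, 0.9 kcal/mol, lies within the 0.9 kcal/mol of eight in ten; at B3LYP-D3(BJ)/def2-SVP the two are too close to call; at ωB97M-V/def2-TZVP the acetoxymethyl member has the lower barrier.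

How often such an estimate holds was counted on some computed cases of the class; for further cases it may hold less often.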